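Reading `[O-:2][c:1]1c(c(OC)cc(/C=C/c2ccccc2)c1C=O)CC=C(C)C.c1cc([CH2:6][Br:7])ccc1F>>c1(ccc(cc1)F)[CH2:6][O:2][c:1]1c(c(cc(OC)c1CC=C(C)C)/C=C/c1ccccc1)C=O.[Br-:7]`, we have to make O2-C6 and break C6-Br7. The change drawn is a substitution of halide by an aryloxide. On the left, O2 is drawn as an anionic oxygen, bonded to the ring carbon C1. The ring carbons on either side of C1 carry a formyl group and a five-carbon alkenyl chain, and the methoxy group and the styryl group stand further round the same ring. C6 is a methylene carbon, bonded to Br7 and to a benzene ring with fluorine para to the point of attachment. On the right, O2 is bonded to both C1 and C6, and Br7 is a bromide ion. C1-O2 is drawn single on both sides, and we want to know what the calculation makes of it.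

So let us look at the transition state. How long are the two bonds that change, and how straight is the line of atoms between them? The computed structure shows O2-C6 of length 2.03 Å and C6-Br7 at 2.53 Å at the saddle point. Beside them we write a C6-Br7 distance of 1.98 Å at the start of the path and an O2-C6 distance of 1.45 Å at the product end of the path. Across the three reacting atoms we find O2-C6-Br7 at 164° at the saddle point.

What do the bonds look like electronically? Here, the charges and the Wiberg bond orders were taken from GFN2-xTB. The saddle point carries a bond order of 0.31 for O2-C6 in the transition structure and a bond order of 0.44 for C6-Br7. For the link from O2 into the ring, we read a bond order of 1.31 for C1-O2.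

Which partner gives electrons? In the calculation, the substrate has given up charge at the transition state, and the fluorobenzyl bromide has taken up charge at the transition state.

How high is the step? A word on energies: the zero is the two partners' complex, with gas-phase electronic energy, unless said otherwise. Behind the structures and energies stands a neural network potential named OrbMol v2. For this step the calculation gives a barrier of 15.5 kcal/mol. The barrier comes from one starting conformer. The potential was fitted to ωB97M-V with def2-TZVPD.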